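Note to self, bonds to make and break, read off `Cl[C:8]#[N+:2][N-:7]c1ccccc1.[CH2:5]=[O:4]>>Cl[C:8]1=[N:2][N:7](c2ccccc2)[CH2:5][O:4]1`: C8-O4 forms, N7-C5 forms, C8-N2 drops to a double bond, and O4-C5 drops to a single bond.

As drawn, from left to right, this step is a 1,3-dipolar cycloaddition of a nitrile imine to a carbonyl group.

Left side, the first molecule: `Cl[C:8]#[N+:2][N-:7]c1ccccc1` is an open chain of three atoms, C8, N2 and N7. C8 carries a chlorine and has a triple bond to N2, which bears a formal positive charge. N2 has a single bond to N7, which bears a formal negative charge and a phenyl group. Left side, the second molecule: `[CH2:5]=[O:4]` is formaldehyde, where C5 is a methylene carbon with two hydrogens and a double bond to O4. Right side: `Cl[C:8]1=[N:2][N:7](c2ccccc2)[CH2:5][O:4]1` is one neutral molecule built on a five-membered ring, which runs C8, N2, N7, C5, O4 and closes back on C8. In it, C8 bears the chlorine and N7 bears the phenyl group, and C5 is a methylene carbon between N7 and O4. N2 bears no substituent on either side, only its bonds to C8 and N7. The drawing of the product has no formal charges.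

By reaction energy is meant the difference between the separate, relaxed molecules of the two sides; the two levels differ in how the energy is computed, not in the structures: the geometries are those of B3LYP-D3(BJ)/def2-SVP; all energies are electronic energies in the gas phase. This step's reaction energy is -63.4 kcal/mol at M06-2X/def2-TZVP and -64.8 kcal/mol at ωB97M-V/def2-TZVP: the reaction energy shifts by -1.4 kcal/mol. Among the 67 steps counted for this class, the median shift is -2.0 kcal/mol and eight of ten fall between -2.9 kcal/mol and -1.3 kcal/mol; this step is among those counted and lies inside that span. For a further step in this class, take 2.0 kcal/mol off its reaction energy at M06-2X/def2-TZVP to estimate the one at ωB97M-V/def2-TZVP; 0.9 kcal/mol is the margin (how far that span reaches from its median); that margin is on the change of level alone. Applied to this step, the rule turns -63.4 kcal/mol into -65.4 kcal/mol (less 2.0 kcal/mol); at ωB97M-V/def2-TZVP the calculation gives -64.8 kcal/mol; the two values lie 0.6 kcal/mol apart, inside the margin.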